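The ring in which the bonds change holds five atoms, and the reaction as drawn shows where they come from: `CC[C:1]#[N+:6][O-:9].CC(C)N(C)[C:4]#[N:2]>>CC[c:1]1[n:6][o:9][c:4](N(C)C(C)C)[n:2]1`. The step drawn here, read from left to right, is a 1,3-dipolar cycloaddition of a nitrile oxide to a cyano group. Three of the five belong to `CC[C:1]#[N+:6][O-:9]`: C1, which carries the ethyl group, N6 with its formal positive charge and O9 with its formal negative charge. The other two belong to `CC(C)N(C)[C:4]#[N:2]`: C4, which is bonded to the nitrogen bearing the methyl and isopropyl groups, and the terminal N2. The new bonds are C1-N2 and O9-C4, and they join the two molecules into the ring of the product.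

How high is the saddle point of this step above the two molecules? And what becomes of that height when the kind of energy, the level of theory or the surrounding medium is changed?

The height needs a convention: here the level is ωB97M-V/def2-TZVP//B3LYP-D3(BJ)/def2-SVP in the gas phase, energies are told in electronic energy and a barrier is measured from the separated molecules, save where something else is named. On that footing the calculation finds a barrier of 11.0 kcal/mol at ωB97M-V/def2-TZVP//B3LYP-D3(BJ)/def2-SVP in the gas phase, in electronic energy, above the separated molecules.

The kind of energy is the first thing to vary, stop by stop from the bare electronic energy. The first stop is a barrier of 11.8 kcal/mol at ωB97M-V/def2-TZVP//B3LYP-D3(BJ)/def2-SVP in the gas phase, in electronic energy with zero-point energy, above the separated molecules. Next comes a barrier of 11.4 kcal/mol at ωB97M-V/def2-TZVP//B3LYP-D3(BJ)/def2-SVP in the gas phase, in enthalpy, above the separated molecules. The harmonic free energy gives a barrier of 23.8 kcal/mol at ωB97M-V/def2-TZVP//B3LYP-D3(BJ)/def2-SVP in the gas phase, in free energy (harmonic, 1 atm), above the separated molecules. Treating the low modes after Grimme gives a barrier of 24.9 kcal/mol at ωB97M-V/def2-TZVP//B3LYP-D3(BJ)/def2-SVP in the gas phase, in free energy (low modes after Grimme, 1 atm), above the separated molecules. The standard state of a dissolved species is the fixed reference concentration to which its free energy is referred. With the reference set to a concentration, the harmonic free energy comes to a barrier of 21.9 kcal/mol at ωB97M-V/def2-TZVP//B3LYP-D3(BJ)/def2-SVP in the gas phase, in free energy (harmonic, 1 M), above the separated molecules. The low modes after Grimme give, on the same reference, a barrier of 23.1 kcal/mol at ωB97M-V/def2-TZVP//B3LYP-D3(BJ)/def2-SVP in the gas phase, in free energy (low modes after Grimme, 1 M), above the separated molecules.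

Back in electronic energy, what do other levels make of the same saddle point? Level after level on the same structures (the saddle point and the minima on both sides, from B3LYP-D3(BJ)/def2-SVP), the barrier in electronic energy above the separated molecules in the gas phase reads 7.3 kcal/mol at B3LYP-D3(BJ)/def2-SVP, 14.1 kcal/mol at M06-2X/def2-TZVP, 10.4 kcal/mol at PBE0-D3(BJ)/def2-TZVP, 11.1 kcal/mol at ωB97X-D/def2-SVP and 11.0 kcal/mol at ωB97M-V/def2-TZVP. Against the level of the geometries, the shifts come one by one. To begin with, in electronic energy in the gas phase, the change from B3LYP-D3(BJ)/def2-SVP to M06-2X/def2-TZVP//B3LYP-D3(BJ)/def2-SVP raises the barrier, counted from the separated molecules, by 6.8 kcal/mol. Likewise, in electronic energy in the gas phase, the change from B3LYP-D3(BJ)/def2-SVP to PBE0-D3(BJ)/def2-TZVP//B3LYP-D3(BJ)/def2-SVP raises the barrier, counted from the separated molecules, by 3.1 kcal/mol. A third comparison runs alongside: in electronic energy in the gas phase, the change from B3LYP-D3(BJ)/def2-SVP to ωB97X-D/def2-SVP//B3LYP-D3(BJ)/def2-SVP raises the barrier, counted from the separated molecules, by 3.8 kcal/mol.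

Two continuum models and two solvents make the last variation. For the one solvent, going from the gas phase to a conductor-like polarizable continuum model of acetonitrile at B3LYP-D3(BJ)/def2-SVP, in electronic energy, raises the barrier, counted from the separated molecules, by 5.7 kcal/mol, and going from the gas phase to the SMD (solvation model based on density) continuum model of acetonitrile at B3LYP-D3(BJ)/def2-SVP, in electronic energy, raises the barrier, counted from the separated molecules, by 5.8 kcal/mol. For the other, going from the gas phase to a conductor-like polarizable continuum model of toluene at B3LYP-D3(BJ)/def2-SVP, in electronic energy, raises the barrier, counted from the separated molecules, by 3.0 kcal/mol, and going from the gas phase to the SMD (solvation model based on density) continuum model of toluene at B3LYP-D3(BJ)/def2-SVP, in electronic energy, raises the barrier, counted from the separated molecules, by 3.6 kcal/mol.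

The path ends at `CCc1noc(N(C)C(C)C)n1`. The step has a -53.5 kcal/mol reaction energy at B3LYP-D3(BJ)/def2-SVP in the gas phase, in electronic energy, between the minima at the two ends of the path. The same step shows a -59.0 kcal/mol reaction energy at ωB97M-V/def2-TZVP//B3LYP-D3(BJ)/def2-SVP in the gas phase, in electronic energy, between the minima at the two ends of the path.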